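Notes to self on the fragmentation of `N#CC(N)NN=O`, labelled `N#[C:7][CH:6](N)[NH:8][N:5]=O`.

Start with what sits where. C6 is the central carbon: it carries one hydrogen, an amino group, the cyano group through C7, and the nitrogen N8. N8 has one hydrogen and is bonded to N5, the nitrogen of the nitroso group, which is double-bonded to oxygen. C7 is the cyano carbon, triple-bonded to its own nitrogen.

The products are `[H]/[N:8]=[CH:6]/N` and `N#[C:7][N:5]=O`. Reading the labels across: in the second product C7 is attached to N5, and the drawn reactant has no such link, so N5-C7 forms. C7 has left the central carbon, so C6-C7 breaks. The nitroso nitrogen has left its neighbour, so N8-N5 breaks. In the first product C6-N8 rises to a double bond, while the amino group stays on C6 and N8 keeps its hydrogen. In effect the cyano group and the nitroso group join up and leave an amidine-type fragment.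

The four reacting atoms are C6, C7, N5 and N8. At the saddle point they form a ring of four atoms.

The saddle point and the minima on both sides of it were optimised at B3LYP-D3(BJ)/def2-SVP in the gas phase; the two other levels are single points on those geometries.

Questions to keep open. How high is the climb for swapping two bonds through that ring? How much does the number move when the level changes? What does the step cost from end to end?

Convention for everything below: energies are given in electronic energy at B3LYP-D3(BJ)/def2-SVP in the gas phase, unless something else is named, and a barrier is counted from the minimum at the reactant end of the path.

Barriers come next, the geometry's own level and then the two others: on the geometries optimised at B3LYP-D3(BJ)/def2-SVP, the saddle point's and those of the minima on both sides, the barrier in electronic energy above the minimum at the reactant end of the path in the gas phase comes to 48.5 kcal/mol at B3LYP-D3(BJ)/def2-SVP, 52.3 kcal/mol at M06-2X/def2-TZVP and 50.8 kcal/mol at ωB97M-V/def2-TZVP.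

Now the reaction energies. At the geometry's own level the calculation gives a 23.6 kcal/mol reaction energy in electronic energy between the minima at the two ends of the path at B3LYP-D3(BJ)/def2-SVP in the gas phase. The next level in line gives a 26.1 kcal/mol reaction energy in electronic energy between the minima at the two ends of the path at M06-2X/def2-TZVP//B3LYP-D3(BJ)/def2-SVP in the gas phase. The third gives a 26.3 kcal/mol reaction energy in electronic energy between the minima at the two ends of the path at ωB97M-V/def2-TZVP//B3LYP-D3(BJ)/def2-SVP in the gas phase.

Finally the shifts of the barrier against the geometry's own level, same order. By the calculation, going from B3LYP-D3(BJ)/def2-SVP to M06-2X/def2-TZVP//B3LYP-D3(BJ)/def2-SVP, in electronic energy in the gas phase, raises the barrier, counted from the minimum at the reactant end of the path, by 3.8 kcal/mol. Likewise, going from B3LYP-D3(BJ)/def2-SVP to ωB97M-V/def2-TZVP//B3LYP-D3(BJ)/def2-SVP, in electronic energy in the gas phase, raises the barrier, counted from the minimum at the reactant end of the path, by 2.3 kcal/mol.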